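The forecaster had one drawn step in front of it: `C/[N:5]=[CH:6]/[CH:7]=[C:2](/c1ccccc1Cl)[CH3:9]>>C[NH:5]/[CH:6]=[CH:7]\[C:2](c1ccccc1Cl)=[CH2:9]`. The forecaster reasoned that the hydrogen would travel through a single cyclic transition state, with no intermediate anywhere on the way. The step drawn here, read from left to right, is a [1,5] sigmatropic shift of hydrogen from a methyl group, cis to the imine carbon and facing the lone pair of nitrogen, to the nitrogen of a 1-azadiene, giving a dienamine.

What can be read off the drawing before anything is estimated? C9 is the methyl carbon on C2, and C2 also bears the ortho-chlorophenyl ring. N5 carries the other methyl group and is double-bonded to C6. H9-C9 breaks and H9-N5 forms. C9-C2 and C7-C6 each rise to a double bond, while C2-C7 and C6-N5 each drop to a single bond.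

What would a person with only these structures have to decide? There are three things: the height of the barrier, the lengths of the two partial bonds to the hydrogen, and the position of the transition state along the path.

On the barrier, the forecaster reasoned that the cost would come from stretching a carbon-hydrogen bond of a methyl group that it mistakenly took to be unactivated, though this methyl is allylic. It thought the two ends of the chain would be held well apart, with the hydrogen bent between them. It expected the ortho-chlorophenyl ring to give little help, since that ring should twist out of conjugation. The forecaster judged that nitrogen would accept the hydrogen better than a carbon terminus would. It concluded that the barrier should lie a bit below that of the all-carbon analogue.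

On the position, the forecaster assumed that the imine would be the more stable end of the step. It reasoned that this would push the transition state slightly past the midpoint. It also argued that a hydrogen in transit should sit between two partial bonds of comparable length, and it concluded that the transition state would be central.

Is there a genuine saddle point to talk about at all? The optimised structure has a single imaginary frequency of 1802i cm-1, and the path runs in one stage.

How high is the climb, then? Its terms have to be fixed now: unless the sentence names something else, read every energy as electronic energy at PBE0-D3(BJ)/def2-TZVP on geometries from B3LYP-D3(BJ)/def2-SVP in the gas phase and every barrier as measured from the reactant at its lowest located minimum. Does the height depend on the method chosen? One set of structures, the saddle point and the minima on both sides as optimised at B3LYP-D3(BJ)/def2-SVP, gives a barrier in electronic energy above the reactant at its lowest located minimum in the gas phase of 26.3 kcal/mol at B3LYP-D3(BJ)/def2-SVP, 30.2 kcal/mol at M06-2X/6-311+G(d,p), 24.5 kcal/mol at PBE0-D3(BJ)/def2-SVP, 30.9 kcal/mol at ωB97X-D/def2-TZVP and 26.8 kcal/mol at PBE0-D3(BJ)/def2-TZVP. The blind forecast of 33.0 kcal/mol for the barrier in electronic energy above the reactant at its lowest located minimum at PBE0-D3(BJ)/def2-TZVP//B3LYP-D3(BJ)/def2-SVP in the gas phase turned out 6.2 kcal/mol too high.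

Where does the hydrogen stand at the top? Take the bond that breaks. The hydrogen begins with H9-C9 measuring 1.10 Å at the reactant end of the path; next comes H9-C9 measuring 1.41 Å at the transition state. The forecast of 1.38 Å for H9-C9 turned out 0.03 Å too short, which counts as a hit. Now the nitrogen side, which the path leaves with H9-N5 measuring 1.02 Å at the product end of the path; the saddle region has H9-N5 measuring 1.31 Å at the transition state. The forecast of 1.32 Å for H9-N5 turned out 0.01 Å too long, which counts as a hit.

Distances alone leave a question open, since a length says nothing directly about how much bonding remains. What do the bond orders say? The bond orders are of Wiberg's kind, in the IAO basis and the charges are IAO charges, at B3LYP-D3(BJ)/def2-SVP. For the two bonds to the hydrogen, the calculation reports an H9-C9 bond order of 0.44 at the transition state and an H9-N5 bond order of 0.45. The chain carries a C9-C2 bond order of 1.31 and a C7-C6 bond order of 1.33. It also carries a C2-C7 bond order of 1.44 and a C6-N5 bond order of 1.54.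

How is the motion itself divided between the two ends of the transfer? Of the stretching of the two forming and breaking bonds in the imaginary mode, H9-N5 makes up 51%. And what of the charge on the atom in transit? H9 comes with 0.16 e on H9 at the reactant end of the path and 0.22 e on H9 at the transition state.

One question remains: how far has each bond travelled at the top? H9-C9 has made 54% of its change in bond order, and H9-N5 has made 50% of its change in bond order. On average the two forming and breaking bonds stand at 52% of their change in bond order. The blind forecast that the transition state would be central holds: the transition state is central.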